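Which bonds have to change in `CO[C:3]1=[CH:5][C:7](=O)[C@H:9]1c1ccoc1>>CO/[C:3]([CH:5]=[C:7]=O)=[CH:9]\c1ccoc1`? C7-C9 breaks, and it is the one bond drawn as lost; no new bond forms between atoms that were apart. C5-C3 drops to a single bond, while C7-C5 and C3-C9 each rise to a double bond. Looking at it as a synthetic chemist, I start from a four-membered ring. The methoxy group stands on C3, the carbonyl oxygen on C7 and the furan ring on C9, and both groups stay on their carbons in the open chain. As drawn, from left to right, this step is an electrocyclic ring opening of a cyclobutenone to a vinylketene.

The saddle point and the minima on both sides were optimised at B3LYP-D3(BJ)/def2-SVP, and every other level here is a single point on those structures. So what do I want to know before I plan around this ring? How high is the barrier, which way does the reaction energy point, and how far do those two numbers differ from level to level? Here the level is B3LYP-D3(BJ)/def2-SVP in the gas phase, energies are told in electronic energy and a barrier is measured from the minimum at the reactant end of the path, save where something else is named.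

Breaking C7-C9 costs a 19.6 kcal/mol barrier at B3LYP-D3(BJ)/def2-SVP in the gas phase, in electronic energy, above the minimum at the reactant end of the path. The step carries a reaction energy of 1.4 kcal/mol at B3LYP-D3(BJ)/def2-SVP in the gas phase, in electronic energy, between the minima at the two ends of the path. Those are my reference numbers.

The next two levels to try are B3LYP/6-31G(d) and B3LYP-D3(BJ)/def2-TZVP. The first single point gives a 19.9 kcal/mol barrier at B3LYP/6-31G(d)//B3LYP-D3(BJ)/def2-SVP in the gas phase, in electronic energy, above the minimum at the reactant end of the path. Beside it stands a reaction energy of 2.2 kcal/mol at B3LYP/6-31G(d)//B3LYP-D3(BJ)/def2-SVP in the gas phase, in electronic energy, between the minima at the two ends of the path. How far is that barrier from my reference? Set against B3LYP-D3(BJ)/def2-SVP, B3LYP/6-31G(d)//B3LYP-D3(BJ)/def2-SVP moves the barrier, counted from the minimum at the reactant end of the path, by 0.3 kcal/mol: the two values count as about the same; both barriers are in electronic energy in the gas phase.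

The other single point gives an 18.2 kcal/mol barrier at B3LYP-D3(BJ)/def2-TZVP//B3LYP-D3(BJ)/def2-SVP in the gas phase, in electronic energy, above the minimum at the reactant end of the path. With it comes a reaction energy of -0.5 kcal/mol at B3LYP-D3(BJ)/def2-TZVP//B3LYP-D3(BJ)/def2-SVP in the gas phase, in electronic energy, between the minima at the two ends of the path. Again the barrier goes next to the reference: set against B3LYP-D3(BJ)/def2-SVP, B3LYP-D3(BJ)/def2-TZVP//B3LYP-D3(BJ)/def2-SVP lowers the barrier, counted from the minimum at the reactant end of the path, by 1.4 kcal/mol; both barriers are in electronic energy in the gas phase.

Now a different name on the bottle, PBE0-D3(BJ)/def2-TZVP. Here the calculation arrives at a 21.5 kcal/mol barrier at PBE0-D3(BJ)/def2-TZVP//B3LYP-D3(BJ)/def2-SVP in the gas phase, in electronic energy, above the minimum at the reactant end of the path. The two ends of the path stand apart by a reaction energy of 5.4 kcal/mol at PBE0-D3(BJ)/def2-TZVP//B3LYP-D3(BJ)/def2-SVP in the gas phase, in electronic energy, between the minima at the two ends of the path. What is the gap to the reference barrier? Set against B3LYP-D3(BJ)/def2-SVP, PBE0-D3(BJ)/def2-TZVP//B3LYP-D3(BJ)/def2-SVP raises the barrier, counted from the minimum at the reactant end of the path, by 1.9 kcal/mol; both barriers are in electronic energy in the gas phase.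

The remaining name is ωB97X-D/def2-SVP. On the structures I already have, it yields a 25.9 kcal/mol barrier at ωB97X-D/def2-SVP//B3LYP-D3(BJ)/def2-SVP in the gas phase, in electronic energy, above the minimum at the reactant end of the path. Its figure for the two ends is a reaction energy of 6.9 kcal/mol at ωB97X-D/def2-SVP//B3LYP-D3(BJ)/def2-SVP in the gas phase, in electronic energy, between the minima at the two ends of the path. One comparison is left to make, and it closes the round: set against B3LYP-D3(BJ)/def2-SVP, ωB97X-D/def2-SVP//B3LYP-D3(BJ)/def2-SVP raises the barrier, counted from the minimum at the reactant end of the path, by 6.3 kcal/mol; both barriers are in electronic energy in the gas phase.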